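Note to self on this one: a single pair of starting structures, and two ways to add them across one triple bond. The alkyne is `FC(F)(F)C[C:7]#[CH:6]` and the other molecule is `C[S:9][OH:8]`. Reading the labels: C7 is the alkyne carbon that carries the trifluoroethyl chain, and C6 is the terminal alkyne carbon with its own hydrogen. S9 carries a methyl group and O8, and O8 carries H8. The fork: which alkyne carbon takes sulfur, and which one takes H8.

Call the sulfur-on-C7 route the C7 path. As drawn it is `FC(F)(F)C[C:7]#[CH:6].C[S:9][OH:8]>>C[S@:9]([C:7](CC(F)(F)F)=[CH2:6])=[O:8]`. Here C7-S9 forms, C6-H8 forms and O8-H8 breaks, in the same step. C6 becomes a methylene end in `[CH2:6]=[C:7](CC(F)(F)F)[S@@:9](C)=[O:8]`, and C7 carries both the chain and S9.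

The C6 path swaps the two roles: `FC(F)(F)C[C:7]#[CH:6].C[S:9][OH:8]>>C[S@:9](/[CH:6]=[CH:7]/CC(F)(F)F)=[O:8]`. Here C6-S9 forms, C7-H8 forms and O8-H8 breaks, again in the same step. The product, `C[S@@:9](=[O:8])/[CH:6]=[CH:7]/CC(F)(F)F`, has S9 on C6 and the chain on C7, one on each end of the double bond. Both paths make two new bonds and break one, and on both the triple bond ends as a double bond, with oxygen left on sulfur as O8-S9 rises from a single to a double bond.

One convention for what comes: by bond order is meant the Wiberg bond order in the IAO basis, at B3LYP-D3(BJ)/def2-SVP. The open questions are these. What do the two transition states look like in their changing distances? How far has each changing bond come at each of them? How high is each barrier, and can the calculation tell the two paths apart at all?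

Start with the C7 path. Its optimised transition state has 1.47 Å for C6-H8 and 2.36 Å for C7-S9 and 1.15 Å for O8-H8 at the transition state of the sulfur at more substituted carbon path. For the new carbon-sulfur bond, C7-S9 has covered 46% of the way to its product bond order. At H8, C6-H8 has covered 36% of the way to its product bond order, and O8-H8 has covered 37% of the way to its product bond order. As for the two changes at H8, at the transition state of the sulfur at more substituted carbon path, O8-H8 and C6-H8 are about equally far along.

Now the C6 path, with the same bonds to ask about. Its transition state shows 1.52 Å for C7-H8 and 2.33 Å for C6-S9 and 1.11 Å for O8-H8 at the transition state of the sulfur at less substituted carbon path. For the new carbon-sulfur bond, C6-S9 has covered 48% of the way to its product bond order. At H8, C7-H8 has covered 31% of the way to its product bond order, and O8-H8 has covered 32% of the way to its product bond order. As for the two changes at H8, at the transition state of the sulfur at less substituted carbon path, O8-H8 and C7-H8 are about equally far along. On the carbon-sulfur bond here, C6-S9 is further along than C7-H8 at the transition state of the sulfur at less substituted carbon path, and at the transition state of the sulfur at less substituted carbon path, C6-S9 is further along than O8-H8.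

Those are the geometries; the heights come next. Energies are given in electronic energy at ωB97M-V/def2-TZVP//B3LYP-D3(BJ)/def2-SVP in the gas phase and a barrier is counted from the separated molecules, unless something else is named. Both paths start from the one pair of molecules, and the calculation finds that the barrier in electronic energy above the separated molecules at ωB97M-V/def2-TZVP//B3LYP-D3(BJ)/def2-SVP in the gas phase on the sulfur at less substituted carbon path, 13.2 kcal/mol, and that on the sulfur at more substituted carbon path, 12.9 kcal/mol, are about the same. Put as a gap, the barrier in electronic energy above the separated molecules at ωB97M-V/def2-TZVP//B3LYP-D3(BJ)/def2-SVP in the gas phase of the sulfur at more substituted carbon path and that of the sulfur at less substituted carbon path lie 0.3 kcal/mol apart, which counts as about the same. The verdict for these notes: the sulfur at more substituted carbon path and the sulfur at less substituted carbon path lie too close to name a winner.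

Next, what sets the two saddle points apart, one question at a time. Where does the breaking O8-H8 bond stand on each path? In the optimised structures, O8-H8 at the transition state of the sulfur at more substituted carbon path, 1.15 Å, is longer than that bond at the transition state of the sulfur at less substituted carbon path, 1.11 Å. In terms of bond order, the share of its change in bond order that O8-H8 has made at the transition state of the sulfur at less substituted carbon path, 32%, and that at the transition state of the sulfur at more substituted carbon path, 37%, are about the same. And the place of the saddle point along the path? Here the transition state is early in both paths.

The ends of the two paths are different drawn products, one with a methylene end and one with sulfur and the chain on opposite ends of the double bond. For these two, the reaction energy in electronic energy between the separate, relaxed molecules of the two sides at ωB97M-V/def2-TZVP//B3LYP-D3(BJ)/def2-SVP in the gas phase on the sulfur at less substituted carbon path, -31.6 kcal/mol, and that on the sulfur at more substituted carbon path, -31.4 kcal/mol, are about the same. One comparison of barriers remains, for the record: the barrier in electronic energy above the separated molecules at B3LYP-D3(BJ)/def2-SVP in the gas phase on the sulfur at less substituted carbon path, 7.8 kcal/mol, and that on the sulfur at more substituted carbon path, 7.2 kcal/mol, are about the same.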